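`C/[N+:9]([CH2-:6])=[CH:5]/c1ccc([N+](=O)[O-])cc1.C[C:4]#[CH:7]`

How much can one group on C4 change this ring closure, at its barrier and at its transition state? We write the methyl member on the board: `C/[N+:9]([CH2-:6])=[CH:5]/c1ccc([N+](=O)[O-])cc1.C[C:4]#[CH:7]>>C[N:9]1[CH2:6][C:4](C)=[CH:7][C@H:5]1c1ccc([N+](=O)[O-])cc1`. The partner `[CH2-:6]/[N+:9](C)=[CH:5]\c1ccc([N+](=O)[O-])cc1` carries the reacting ends C5 and C6, both joined to N9, and the alkyne `[CH:7]#[C:4]C` brings C4 and C7. Two bonds form, C5-C7 and C6-C4.

Now we make the one change. The trifluoromethyl member takes `[CH:7]#[C:4]C(F)(F)F` in place of that alkyne, and the other partner stays as drawn. The group sits directly on C4, one of the atoms that takes a new bond. What does this do to the barrier? And what do we find at each of the two new bonds?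

We need our convention on the board before any energy. The setting, unless another is named: electronic energy, ωB97M-V/def2-TZVP//B3LYP-D3(BJ)/def2-SVP, the gas phase, with a barrier measured from the separated molecules. In the calculation, going from the methyl member to the trifluoromethyl member lowers the barrier in electronic energy above the separated molecules at ωB97M-V/def2-TZVP//B3LYP-D3(BJ)/def2-SVP in the gas phase by 7.8 kcal/mol, from 4.4 kcal/mol to -3.4 kcal/mol.

Now we look at the transition state of each member, one bond at a time. We begin at C4, where the group sits, with C6-C4. C6-C4 at the transition state of the methyl member, 2.35 Å, is shorter than that bond at the transition state of the trifluoromethyl member, 2.43 Å. The other new bond joins C7 to C5. C5-C7 at the transition state of the methyl member, 2.46 Å, is shorter than that bond at the transition state of the trifluoromethyl member, 2.55 Å. Within each member, we set the two distances side by side: C5-C7 at the transition state of the methyl member, 2.46 Å, is longer than C6-C4, 2.35 Å, and C6-C4 at the transition state of the trifluoromethyl member, 2.43 Å, is shorter than C5-C7, 2.55 Å.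

How far has each bond come in terms of bond order? Bond orders are Wiberg bond orders in the IAO basis, at B3LYP-D3(BJ)/def2-SVP. Setting the members side by side, the mean share of their change in bond order that the two forming bonds have made at the transition state of the methyl member, 23%, is larger than that at the transition state of the trifluoromethyl member, 17%. Does one new bond run ahead of the other in either member? At the transition state of the methyl member, C6-C4 and C5-C7 are about equally far along, and C6-C4 and C5-C7 are about equally far along at the transition state of the trifluoromethyl member. Along the path, the transition state is early in both members.

How evenly do the two bonds change? The synchronicity at the transition state of the methyl member, 0.91, and that at the transition state of the trifluoromethyl member, 0.95, are about the same. And where does each member end up once the ring has closed? The reaction energy in electronic energy between the separate, relaxed molecules of the two sides at ωB97M-V/def2-TZVP//B3LYP-D3(BJ)/def2-SVP in the gas phase for the methyl member, -82.5 kcal/mol, is higher than that for the trifluoromethyl member, -90.8 kcal/mol.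

And the C6-C4 distance at the transition state: does it go along with the barrier in this pair? In this pair the lower barrier in electronic energy above the separated molecules at ωB97M-V/def2-TZVP//B3LYP-D3(BJ)/def2-SVP in the gas phase goes with the longer C6-C4 distance at the transition state.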